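The cyclobutyl member, then the cyanomethyl member: `C[C@H:6]1[CH2:1][C:2](C2CCC2)=[N:9]1>>C/[CH:6]=[N:9]/[C:2](C1CCC1)=[CH2:1]` and `C[C@@H:6]1[CH2:1][C:2](CC#N)=[N:9]1>>C/[CH:6]=[N:9]/[C:2](CC#N)=[CH2:1]`.

The pair shown is made of two reactions of a single class: from left to right as drawn, a four-electron ring opening of a 1-azetine each time.

What both members share is the ring on the left: four atoms, one of them nitrogen, carrying a methyl group. The ring runs C1, C2, N9, C6, with the double bond at C2-N9 and the methyl group on C6. On the right of both stands an open chain. C1-C6 breaks, so the azetine ring is gone. C1-C2 rises to a double bond. N9-C6 rises to a double bond as well. C2-N9 drops to a single bond. The one group that changes is the one on C2: a cyclobutyl ring in the cyclobutyl member, a cyanomethyl group in the cyanomethyl member. On both sides of each reaction this group sits directly on C2, an atom whose bonds change. In the cyanomethyl member a methylene carbon stands between C2 and the cyano group.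

Reaction energies are ranked with their signs, the more negative being the lower, and not ranked at 1.0 kcal/mol or less apart; reactants and products keep the structures optimised at B3LYP-D3(BJ)/def2-SVP, at whichever level their energy is computed; the reaction energies compared are electronic ones, for the gas phase; one definition serves both members: right-hand side less left-hand side, taken between the reactant and the product, each at its lowest located minimum.

At M06-2X/def2-TZVP the cyclobutyl member shows a reaction energy of -4.2 kcal/mol, the cyanomethyl member one of -5.5 kcal/mol: the cyanomethyl member is lower in reaction energy by 1.3 kcal/mol.

Taken at ωB97M-V/def2-TZVP, the reaction energy is -2.4 kcal/mol in the cyclobutyl member's case and -3.7 kcal/mol in the cyanomethyl member's: the cyanomethyl member is lower in reaction energy by 1.3 kcal/mol.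

On paper, the cyanomethyl member's reaction forwards and the cyclobutyl member's backwards add up to an exchange, whose energy is the cyanomethyl member's reaction energy less the cyclobutyl member's.

On going from M06-2X/def2-TZVP to ωB97M-V/def2-TZVP the reaction energy of the cyclobutyl member shifts by +1.8 kcal/mol, the one of the cyanomethyl member by +1.8 kcal/mol: the difference stays at -1.3 kcal/mol, the same to the tenth.

Within the class (399 counted pairs from 336 reactions), the median sizes are 2.1 kcal/mol for the shift of a reaction energy and 0.2 kcal/mol for the change of a difference; in eight pairs out of ten the change stays at 0.6 kcal/mol or less; a lower member can be named at M06-2X/def2-TZVP in 296 pairs: at ωB97M-V/def2-TZVP the same member is lower in 273, the other in none, and the call is too close in 23; that count includes this pair.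

If a further pair from the class is to be judged, the difference at M06-2X/def2-TZVP is kept as the estimate at ωB97M-V/def2-TZVP, with 0.6 kcal/mol either way covering eight cases out of ten; the lower member stays the lower in 273 of 296 pairs that can be ranked; single reaction energies are shifted at least twice as much, 2.1 kcal/mol against 0.2 kcal/mol in the median; whether either level is right in itself, these counts do not say.

The rule holds exactly here: the difference is the same to the tenth at both settings; the cyanomethyl member stays the lower member, at M06-2X/def2-TZVP and at ωB97M-V/def2-TZVP.

How often such an estimate holds was counted on some computed cases of the class; for further cases it may hold less often.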